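`C1=[C:2]([N:9]=[C:5]2CC2)[CH2:8]1`

The bond C8-C5 forms and the bond C8-C2 breaks in `C1=[C:2]([N:9]=[C:5]2CC2)[CH2:8]1>>C1=[C:2]=[N:9][C:5]2(CC2)[CH2:8]1`. What is called its class here: steps of two public data sets, computed anew, whose bonds form, break and change in order between the same elements and in the same pattern as this one's. The reactant `C1=[C:2]([N:9]=[C:5]2CC2)[CH2:8]1` is a single neutral molecule in which two small rings are linked through nitrogen. One ring is a cyclopropene made up of C2, C8 and a third carbon, with a double bond between C2 and that third carbon. C8 is the methylene carbon of this ring and carries two hydrogens, and the third carbon carries one hydrogen. C2 carries no hydrogen, and its substituent outside the ring is N9. N9 is an imine nitrogen with two neighbours, C2 by a single bond and C5 by a double bond. C5 is the imine carbon and also a member of the second ring, a cyclopropane whose other two members are methylene carbons. N9 is the one atom in the molecule that is not carbon or hydrogen.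

In this step C8 exchanges one neighbour for another: C2 is its partner in the reactant and C5 its partner in the product, with N9 lying between those two atoms. C8 keeps its two hydrogens and its bond to the third carbon. C2-N9 rises to a double bond. C5-N9 drops to a single bond. No bond of the cyclopropane ring changes. At the saddle point C2, N9, C5 and C8 form a ring of four atoms.

New in the product `[C:2]1=C[CH2:8][C:5]2(CC2)[N:9]=1` is a ring of five atoms: C2, N9, C5, C8 and the third carbon. C2 now bears two double bonds, one to N9 and one to the third carbon. C5 now bears four single bonds and is the spiro atom shared by the new ring and the cyclopropane.

Gas phase, electronic energies, barriers from the minimum at the reactant end of the path; the geometries come from B3LYP-D3(BJ)/def2-SVP. 54.2 kcal/mol at B3LYP/def2-SVP, 53.4 kcal/mol at B3LYP-D3(BJ)/def2-SVP: this step's barrier moves by -0.8 kcal/mol between the two. The class's own record, 135 steps computed alike: a median move of -0.6 kcal/mol, eight of ten from -1.4 kcal/mol to +0.3 kcal/mol: this step lies inside that span. A next step of this class computed alike: its barrier at B3LYP/def2-SVP plus the class's median, give or take 0.9 kcal/mol, is what to expect at B3LYP-D3(BJ)/def2-SVP: it held in eight of ten or more of these steps. This step's own sum, 53.6 kcal/mol, misses its barrier at B3LYP-D3(BJ)/def2-SVP by 0.2 kcal/mol: within the allowance; without the median added the miss is 0.8 kcal/mol; this step is one of the 135 steps counted.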